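Notes to self: start at the reactant end of the path, where every bond still stands as drawn. The whole step: `F[B:2](F)[CH2:3]/[CH:8]=[CH:1]/c1ccco1>>F[B:2](F)[C@H:1](c1ccco1)[CH:8]=[CH2:3]`. The step drawn here, read from left to right, is a 1,3-borotropic shift of an allylboron compound.

Back to the left-hand structure, `F[B:2](F)[CH2:3]/[CH:8]=[CH:1]/c1ccco1`, atom by atom. Boron B2 carries two fluorines and one carbon, C3, and it is neutral as drawn. C3 is a methylene carbon: two hydrogens, joined to boron on one side and to C8 on the other. C8 bears one hydrogen and is double-bonded to C1, with that double bond drawn trans. C1 bears one hydrogen and the furan ring, attached through the ring carbon next to the oxygen. The furan is a five-membered ring of four carbons and one oxygen. Apart from boron, it is the one group on the three-carbon chain.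

Now the right-hand structure, `[CH2:3]=[CH:8][C@H:1]([B:2](F)F)c1ccco1`. Boron sits on C1 here. C1 carries boron, the furan ring, a hydrogen and C8: four different groups, so it is a stereocentre, drawn with one definite configuration. C8 keeps its one hydrogen and is double-bonded to C3, and C3 has become a methylene end with two hydrogens.

Bond by bond, then. B2-C1 forms. B2-C3 breaks. C3-C8 rises to a double bond, and C8-C1 drops to a single bond. Boron has gone from one end of the three-carbon chain to the other, and the double bond has changed sides around the middle carbon. The two fluorines stay on boron and the furan stays on its carbon. The hydrogen count of each chain carbon is the same on both sides: two on C3, one on C8, one on C1. Boron leaves a carbon that bears two hydrogens and arrives at a carbon that bears the furan ring. Both structures are isomers of one formula, and boron is three-coordinate at each end of the path.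

Worth pinning down for this step: how high is the saddle point, and how far have B2-C1 and B2-C3 come when the path reaches it?

Energies are electronic, at B3LYP-D3(BJ)/def2-SVP in the gas phase, counted from the minimum at the reactant end of the path; how far a bond has come means the share made of its change in Wiberg bond order between the path's two ends. 34.0 kcal/mol up to the saddle point, +9.0 kcal/mol from end to end of the path. The saddle point has B2-C1 at 1.80 Å (bond order 0.53) and B2-C3 at 1.89 Å (bond order 0.47). At the saddle point the two forming and breaking bonds have come 55% of their way on the mean; its class, 142 steps computed alike, has a median of 54%, with eight of ten from 50% to 59%: this step lies inside that span. Up to a reaction energy of +4.5 kcal/mol, their median, these steps make up the less uphill half, with saddle points at a median of 52%; the other half at 54%: in this class the bonds have come less far at the saddle points of the less uphill steps; this step is of the more uphill half. Three classes computed alike, in the order of their median reaction energies, each with that median and with the median of how far the bonds have come at its saddle points: a 1,3-dipolar cycloaddition of a nitrile sulfide to an alkene, 731 steps: -34.9 kcal/mol, 27%; a [3,3]-sigmatropic rearrangement of an allylic cyanate or thiocyanate to an isocyanate or isothiocyanate, 165 steps: -29.7 kcal/mol, 38%; this step's class, 142 steps: +4.5 kcal/mol, 54%. A next step of this step's class has 5 points to allow for around the class's median: eight of ten or more of its steps keep within that; less far the less uphill that next step is. At the more reliable ωB97M-V/def2-TZVP the median reaction energy for the 1,3-dipolar cycloaddition of a nitrile sulfide to an alkene would be about -45 kcal/mol in place of -34.9 kcal/mol.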